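In the diene `C[C:8]1=[CH:1]C[CH:7]=[CH:6]1`, a methyl group stands on C8, an inner carbon of the diene, directly next to the end carbon C1. The other end of the diene is C7, and the ring methylene joins C1 to C7. The alkyne `C[C:3]#[C:9]C#N` has a methyl group on C3 and a cyano group on C9. Each diene end must bond to one alkyne carbon, and the alkyne can meet the diene in two orientations.

The fork is therefore a matter of which carbon goes where. On the meta path, drawn as `C[C:8]1=[CH:1]C[CH:7]=[CH:6]1.C[C:3]#[C:9]C#N>>C[C:8]1=[CH:6][C@H:7]2C[C@@H:1]1[C:9](C#N)=[C:3]2C`, C1-C9 and C7-C3 form. On the para path, drawn as `C[C:8]1=[CH:1]C[CH:7]=[CH:6]1.C[C:3]#[C:9]C#N>>C[C:8]1=[CH:6][C@H:7]2C[C@@H:1]1[C:3](C)=[C:9]2C#N`, C1-C3 and C7-C9 form. Two new bonds form in either case, and in each transition state the reacting atoms form a ring of six atoms. In both products C8-C6 rises to a double bond, while C1-C8 and C6-C7 drop to single bonds and C3-C9 drops from a triple to a double bond.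

From the structures one would expect the methyl group on C8 to push density toward C1. The forecaster reasoned that C1 should therefore carry the larger frontier orbital coefficient of the two diene ends. The cyano group on C9 should leave the larger coefficient of the alkyne on C3. The forecaster argued that the two large coefficients should pair, and that C1 with C3 would be the matched combination. The meta path would put C9 on C1, which the forecaster judged to be a mismatch. The forecaster expected that the para path would have the lower barrier.

The level is ωB97M-V/def2-TZVP//B3LYP-D3(BJ)/def2-SVP in the gas phase, the energies are given in electronic energy and a barrier is counted from the separated molecules, unless something else is named. As to the two barriers, the blind forecast that the para path would have the lower barrier does not hold: the barrier in electronic energy above the separated molecules at ωB97M-V/def2-TZVP//B3LYP-D3(BJ)/def2-SVP in the gas phase on the meta path, 18.4 kcal/mol, and that on the para path, 18.3 kcal/mol, are about the same.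

The saddle points themselves come next. For what follows, by bond order is meant the Wiberg bond order in the IAO basis, by charge the IAO charge, at B3LYP-D3(BJ)/def2-SVP. Turning to the forming bonds of the first orientation, C1-C9 at the meta transition state, 2.37 Å, is longer than C7-C3, 2.15 Å. The second orientation pairs the atoms the other way, and there C1-C3 at the para transition state, 2.11 Å, is shorter than C7-C9, 2.42 Å. In terms of progress, at the para transition state, C7-C9 is less advanced than C1-C3. As for the position along each path, the transition state is early in both paths.

Expressed as a gap, the barrier in electronic energy above the separated molecules at ωB97M-V/def2-TZVP//B3LYP-D3(BJ)/def2-SVP in the gas phase of the para path and that of the meta path lie 0.1 kcal/mol apart, which counts as about the same. The para path and the meta path lie too close to name a winner.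

The charges can be set side by side as well, beginning at the diene end that carries the methyl-bearing neighbour: the charge on C1 at the meta transition state, -0.11 e, and that at the para transition state, -0.12 e, are about the same. On its alkyne carbons the meta structure carries -0.13 e on C9 at the meta transition state and 0.02 e on C3. The para structure carries -0.13 e on C9 at the para transition state and 0.02 e on C3.

Beyond the saddle points lie the products `CC1=C[C@H]2C[C@@H]1C(C#N)=C2C` and `CC1=C[C@H]2C[C@@H]1C(C)=C2C#N`, and here the reaction energy in electronic energy between the separate, relaxed molecules of the two sides at ωB97M-V/def2-TZVP//B3LYP-D3(BJ)/def2-SVP in the gas phase on the meta path, -39.1 kcal/mol, and that on the para path, -38.8 kcal/mol, are about the same. One further comparison concerns the barriers again: the barrier in electronic energy above the separated molecules at B3LYP-D3(BJ)/def2-SVP in the gas phase on the meta path, 13.5 kcal/mol, and that on the para path, 13.3 kcal/mol, are about the same.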